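Which of these four alkynes closes the ring over the lowest barrier, and what else changes along with that barrier?

Let us take it slowly and begin with the drawing, before any energy. Here is one member written out as a whole reaction: `Fc1ccc([C:2]#[N+:6][CH2-:3])cc1.COC(=O)OC[C:1]#[CH:4]>>COC(=O)OC[C:1]1=[CH:4][CH2:3][N:6]=[C:2]1c1ccc(F)cc1`. One partner is the same in all four members, `[CH2-:3][N+:6]#[C:2]c1ccc(F)cc1`. Look at its chain of three atoms. C2 carries the fluorophenyl ring and is triply bonded to N6, N6 bears a formal positive charge, and the methylene end C3 bears a formal negative charge. The other partner is a terminal alkyne. Its outer carbon C4 carries one hydrogen, and its inner carbon C1 carries a methylene group. The group that varies sits on that methylene, one carbon away from C1.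

Two bonds form in every member: C2-C1 and C3-C4. C1-C4 is drawn as a triple bond in the alkyne and as a double bond in the product, and C2-N6 likewise goes from a triple bond to a double bond. The product, `COC(=O)OC[C:1]1=[CH:4][CH2:3][N:6]=[C:2]1c1ccc(F)cc1`, has a five-membered ring made of four carbons and one nitrogen. The side chain stays on C1, and the fluorophenyl ring stays on C2.

Now read the four alkynes one at a time. In `[CH:4]#[C:1]COC(=O)OC`, the methoxycarbonyloxy member, an oxygen stands directly on the methylene, and that oxygen belongs to a carbonate. In `[CH:4]#[C:1]Cc1ncco1`, the oxazol-2-yl member, the methylene is joined to the ring carbon that lies between the ring nitrogen and the ring oxygen. In `[CH:4]#[C:1]Cc1ccoc1`, the 3-furyl member, the methylene is joined to a ring carbon with one carbon between it and the ring oxygen. In `[CH:4]#[C:1]CCOC`, the methoxymethyl member, a second methylene comes next, then an oxygen with its methyl group, and two carbons lie between that oxygen and C1. As drawn, this gives two pairs: two members carry a five-membered ring on the methylene, and two carry an open chain with oxygen in it.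

What would one reason from these drawings alone? The forecaster argued that the filled orbital of the reagent and the empty orbital of the alkyne would govern the step. It reasoned that the reagent should react fastest with the alkyne whose triple bond was poorest in electron density. The forecaster thought that the varied group would act on the triple bond mainly by induction through the methylene. It reasoned that the carbonate oxygen would pull hardest on the alkyne and that this member should have the lowest barrier. The oxazol-2-yl group was expected to pull less strongly than the carbonate oxygen and should take second place. The forecaster thought that the 3-furyl member would behave almost like a plain alkyl alkyne and that a weak contact between the furan and the fluorophenyl ring would help it into third place. The forecaster judged that the oxygen of the methoxymethyl member would pull only weakly across its two carbons and that this member should have the highest barrier.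

Now we can turn to the calculation. To fix the terms, here the level is ωB97M-V/def2-TZVP//B3LYP-D3(BJ)/def2-SVP in the gas phase, energies are told in electronic energy and a barrier is measured from the separated molecules, save where something else is named. The blind forecast that the barriers would rise in the order the methoxycarbonyloxy member, the oxazol-2-yl member, the 3-furyl member and the methoxymethyl member holds as far as the calculation tells them apart: in rising order of the barrier in electronic energy above the separated molecules at ωB97M-V/def2-TZVP//B3LYP-D3(BJ)/def2-SVP in the gas phase: the methoxycarbonyloxy member, 5.4 kcal/mol, and the oxazol-2-yl member, 5.5 kcal/mol, about the same; the 3-furyl member, 7.2 kcal/mol; the methoxymethyl member, 9.5 kcal/mol. The spread comes to a range of 4.1 kcal/mol between the lowest and the highest value of the barrier in electronic energy above the separated molecules at ωB97M-V/def2-TZVP//B3LYP-D3(BJ)/def2-SVP in the gas phase in the series.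

Now the reaction energies. In rising order of the reaction energy in electronic energy between the separate, relaxed molecules of the two sides at ωB97M-V/def2-TZVP//B3LYP-D3(BJ)/def2-SVP in the gas phase: the methoxycarbonyloxy member, -97.9 kcal/mol, and the oxazol-2-yl member, -97.1 kcal/mol, about the same; the 3-furyl member, -94.8 kcal/mol; the methoxymethyl member, -93.0 kcal/mol. Does the reaction energy go along with the barrier here? Among the four members, in every pair that differs in both, the lower barrier in electronic energy above the separated molecules at ωB97M-V/def2-TZVP//B3LYP-D3(BJ)/def2-SVP in the gas phase goes with the lower reaction energy between the separate, relaxed molecules of the two sides.

Now the transition states themselves. For the atoms and bonds there, by bond order is meant the Wiberg bond order in the IAO basis, by charge the IAO charge, at B3LYP-D3(BJ)/def2-SVP. The transition state is early in all four members. How long is C2-C1 at that point in each member? In rising order of the length of C2-C1 at the transition state: the 3-furyl member, 2.42 Å; the methoxymethyl member, 2.46 Å; the oxazol-2-yl member, 2.50 Å, and the methoxycarbonyloxy member, 2.52 Å, about the same. Does this distance go along with the barrier? Among the four members, in four of the five pairs that differ in both, the lower barrier in electronic energy above the separated molecules at ωB97M-V/def2-TZVP//B3LYP-D3(BJ)/def2-SVP in the gas phase goes with the longer C2-C1 distance at the transition state, in the other one with the shorter.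

Now the second new bond, C3-C4. In rising order of the length of C3-C4 at the transition state: the methoxycarbonyloxy member, 2.41 Å, and the oxazol-2-yl member, 2.42 Å, about the same; the methoxymethyl member, 2.46 Å, and the 3-furyl member, 2.49 Å, about the same. Does this distance go along with the barrier too? Among the four members, in every pair that differs in both, the lower barrier in electronic energy above the separated molecules at ωB97M-V/def2-TZVP//B3LYP-D3(BJ)/def2-SVP in the gas phase goes with the shorter C3-C4 distance at the transition state; in one further pair the barrier differs though that distance does not.

Each member can also be read on its own, with its two new bonds side by side. Begin with the carbonate. C3-C4 at the transition state of the methoxycarbonyloxy member, 2.41 Å, is shorter than C2-C1, 2.52 Å. Then take the oxazole. C2-C1 at the transition state of the oxazol-2-yl member, 2.50 Å, is longer than C3-C4, 2.42 Å. Measured as the progress of each bond, C3-C4 and C2-C1 are about equally far along at the transition state of the oxazol-2-yl member. Turn next to the open chain with the ether oxygen. C2-C1 at the transition state of the methoxymethyl member, 2.46 Å, and C3-C4, 2.46 Å, are about the same, and at the transition state of the methoxymethyl member, C3-C4 and C2-C1 are about equally far along. The furan remains. C3-C4 at the transition state of the 3-furyl member, 2.49 Å, is longer than C2-C1, 2.42 Å. In terms of progress, at the transition state of the 3-furyl member, C3-C4 and C2-C1 are about equally far along.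

Then the charges on the reacting carbons, beginning with the carbon that bears the fluorophenyl ring. In rising order of the charge on C2 at the transition state: the methoxycarbonyloxy member, 0.00 e, and the oxazol-2-yl member, 0.01 e, about the same; the methoxymethyl member, 0.04 e, and the 3-furyl member, 0.05 e, about the same. On the methylene end and the outer alkyne carbon, the methoxycarbonyloxy member shows a charge of -0.22 e on C3 at the transition state of the methoxycarbonyloxy member and a charge of -0.24 e on C4. On the same two atoms, the 3-furyl member shows a charge of -0.25 e on C3 at the transition state of the 3-furyl member and a charge of -0.27 e on C4.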